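On seeing `[CH2:8]=[S+:7][O-:2].C[C:5]#[C:6]c1ncco1>>C[C:5]1=[C:6](c2ncco2)[CH2:8][S:7][O:2]1` the forecaster reasoned that the carbon and oxygen ends of the first molecule would add across the triple bond of the second. As drawn, from left to right, this step is a 1,3-dipolar cycloaddition of a sulfine (a thiocarbonyl oxide) to an alkyne. Partner A is `[CH2:8]=[S+:7][O-:2]`, which bears O2, S7 and C8, and partner B is `C[C:5]#[C:6]c1ncco1`, which bears C5 and C6.

The drawing alone settles several things. C8 is the methylene end of partner A, S7 stands in the middle and carries the formal positive charge, and O2 is the other end and carries the formal negative charge. In partner B the methyl group stands on C5 and the oxazole ring on C6. Two bonds form, C8-C6 and O2-C5, and they close a five-membered ring made of O2, S7, C8, C6 and C5. The triple bond between C5 and C6 in partner B is drawn as a double bond in the product, and the double bond between C8 and S7 in partner A as a single bond.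

The forecaster reasoned that C8 would carry the larger share of the nucleophilic character. It thought that O2 would be less willing to give up its charge to a carbon. The forecaster judged that the oxazole ring would polarise the alkyne as a weak acceptor and that the methyl group would be a weak donor. The forecaster mistakenly concluded that C6 would be the more electron-poor alkyne carbon, whereas an acceptor on C6 makes the far carbon, C5, the more electron-poor one. The forecaster expected C8-C6 to be considerably advanced at the transition state. O2-C5 should stay long, since the forecaster thought that oxygen-carbon bond formation would trail the carbon-carbon one. The forecaster reasoned that the alkyne had no strong activating group and that closing a ring with a sulfur-oxygen single bond would cost distortion of partner A. The forecaster concluded that these costs would set the height of the barrier. The transition state should sit in the middle of the path, with both new bonds partly formed and the alkyne still recognisable.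

Now the calculation. Along the path the bonds change in one stage. The optimised saddle point has C8-C6 at 2.18 Å at the transition state. The forecast of 2.15 Å for C8-C6 was 0.03 Å too short, which counts as a hit. On the oxygen side the same structure has O2-C5 at 2.24 Å. The forecast of 2.45 Å for O2-C5 was 0.21 Å too long. For scale, the finished ring has C8-C6 at 1.52 Å at the product end of the path and O2-C5 at 1.35 Å.

Lengths are one measure of the saddle point, and bond orders are another. By bond order is meant the Wiberg bond order in the IAO basis, by charge the IAO charge, at B3LYP-D3(BJ)/def2-SVP. The new bonds appear with a C8-C6 bond order of 0.34 at the transition state and an O2-C5 bond order of 0.26. The bonds already present in the partners stand with a C6-C5 bond order of 2.33, a C8-S7 bond order of 1.40 and an S7-O2 bond order of 1.17. C8-C6 stands at 34% of its change in bond order, and O2-C5 stands at 23% of its change in bond order. The two forming bonds have made 29% of their change in bond order on average. The blind forecast that the transition state would be central does not hold: this is an early transition state.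

The two ends of partner A can also be followed by charge. The calculation places -0.55 e on C8 at the reactant end of the path beside -0.43 e on C8 at the transition state. For the other end it places -0.79 e on O2 at the reactant end of the path beside -0.73 e on O2 at the transition state.

The frontier orbitals come next. Partner A has the HOMO of partner A at -7.3 eV at B3LYP-D3(BJ)/def2-SVP and the LUMO of partner A at -2.3 eV at B3LYP-D3(BJ)/def2-SVP. Partner B has the HOMO of partner B at -6.4 eV at B3LYP-D3(BJ)/def2-SVP and the LUMO of partner B at -1.0 eV at B3LYP-D3(BJ)/def2-SVP. Across the two partners, the gap from the HOMO of partner A to the LUMO of partner B at B3LYP-D3(BJ)/def2-SVP, 6.2 eV, is larger than the gap from the HOMO of partner B to the LUMO of partner A at B3LYP-D3(BJ)/def2-SVP, 4.1 eV.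

What remains is the energy of the step. Barriers are counted from the complex of the two partners; unless something else is named they are given in electronic energy, in the gas phase, at ωB97M-V/def2-TZVP//B3LYP-D3(BJ)/def2-SVP. The step as a whole comes with a reaction energy of -51.4 kcal/mol in electronic energy between the minima at the two ends of the path at ωB97M-V/def2-TZVP//B3LYP-D3(BJ)/def2-SVP in the gas phase. The surrounding medium is the next question. Going from the gas phase to the SMD (solvation model based on density) continuum model of acetonitrile at B3LYP-D3(BJ)/def2-SVP, in electronic energy, moves the barrier, counted from the complex of the two partners, by 0.2 kcal/mol, which counts as about the same. Going from the gas phase to the SMD (solvation model based on density) continuum model of toluene at B3LYP-D3(BJ)/def2-SVP, in electronic energy, moves the barrier, counted from the complex of the two partners, by 0.6 kcal/mol, which counts as about the same. The height of the climb itself is the last question. Keeping the structures of the saddle point and of the minima on both sides as B3LYP-D3(BJ)/def2-SVP gave them, the barrier in electronic energy above the complex of the two partners in the gas phase is 18.2 kcal/mol at B3LYP-D3(BJ)/def2-SVP, 17.2 kcal/mol at B3LYP-D3(BJ)/6-31G(d), 19.5 kcal/mol at M06-2X/6-311+G(d,p), 22.3 kcal/mol at ωB97X-D/6-311+G(d,p) and 24.3 kcal/mol at ωB97M-V/def2-TZVP. The blind forecast of 22.0 kcal/mol for the barrier in electronic energy above the complex of the two partners at ωB97M-V/def2-TZVP//B3LYP-D3(BJ)/def2-SVP in the gas phase was 2.3 kcal/mol too low.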